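Bonds to make and break in `CCC(=O)[C:7]#[C:9][CH2:6][O:8][CH:2]=[CH2:3]>>CCC(=O)[C:7]([CH2:3][CH:2]=[O:8])=[C:9]=[CH2:6]`: C3-C7 forms and O8-C6 breaks. As drawn, from left to right, this step is a propargyl Claisen-type [3,3]-sigmatropic rearrangement to an allene.

Read the reactant, `[CH2:3]=[CH:2][O:8][CH2:6][C:9]#[C:7]C(=O)CC`, along its chain, starting at the vinyl end. It is an open chain with no ring anywhere. C3 is a terminal methylene carbon, double-bonded to C2. C2 bears one hydrogen and is joined to O8. O8 is the ether oxygen, with C2 on one side and C6 on the other. C6 is a methylene carbon linking O8 to the alkyne carbon C9. C9 is triple-bonded to C7, and neither alkyne carbon bears a hydrogen. C7 carries the carbonyl carbon of the ethyl ketone group. Note for later: that group is a substituent on C7, and none of its own bonds is on the list of changes.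

At the saddle point the reacting atoms C3, C2, O8, C6, C9 and C7 form a ring of six atoms.

Besides the new bond and the lost one, four bonds change order, and here the drawn structures show all four. C2-O8 rises to a double bond. C3-C2 drops to a single bond. C6-C9 rises to a double bond. C9-C7, a triple bond in the reactant, is a double bond in the product.

The product, `[CH2:6]=[C:9]=[C:7]([CH2:3][CH:2]=[O:8])C(=O)CC`, is again an open chain, now with an allene and an aldehyde. C7 bears the ketone carbon, C3 and C9. C3 is a methylene carbon linking C7 to the aldehyde carbon C2, and O8 is the aldehyde oxygen. C9 is the central allene carbon, and C6 is the allene's terminal methylene carbon.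

In this class one molecule passes through the saddle point; level, geometries and harmonic frequencies: B3LYP-D3(BJ)/def2-SVP; an ideal gas, 298.15 K, 1 atm; barriers count from the reactant at its lowest located minimum. A Gibbs free energy of activation adds to the electronic barrier the changes in zero-point energy, thermal enthalpy and, times minus the temperature, entropy. The barrier goes from 23.0 kcal/mol in electronic energy to 24.0 kcal/mol in free energy: by +1.0 kcal/mol. By itself the entropy term is +2.6 kcal/mol: on one molecule's way to the saddle point, translation and nearly all rotation stay as they were. In the 177 reactions counted for this class the median correction is -0.6 kcal/mol, four in five from -1.4 kcal/mol to +0.5 kcal/mol; here it lies over that range. For a further reaction of the class: its electronic barrier less 0.6 kcal/mol, margin 1.1 kcal/mol: enough in at least four of five counted reactions. What the median correction gives here, 22.4 kcal/mol, misses the computed 24.0 kcal/mol by 1.6 kcal/mol: outside the margin.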